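`CS[c:1]1o[cH:7][cH:5][cH:9]1.C=CC(=O)[CH:6]=[CH2:8]`

Both furans carry their group on C1, the ring carbon bonded to the ring oxygen and to C9. In `CS[c:1]1[cH:9][cH:5][cH:7]o1` the group is methylthio, and in `CO[c:1]1[cH:9][cH:5][cH:7]o1` it is methoxy. The partner in both members is `C=CC(=O)[CH:6]=[CH2:8]`, and one of its vinyl arms, C6 and C8, takes part. Two bonds form, C1-C8 and C7-C6. The group therefore sits directly on an atom that gains a bond. In the furan ring, C9-C5 rises to a double bond, while C1-C9 and C5-C7 each drop to a single bond. C8-C6 also drops to a single bond. In both members the reacting atoms form a ring of six atoms, on an exo path, with the ketone carbonyl group s-cis to the reacting C8-C6 double bond.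

The forecaster reasoned that the carbonyl would pull density from the vinyl arm and that the group on C1 would push density into the furan. The forecaster expected the barrier to depend mostly on how well that group would raise the occupied frontier orbital of the furan. The forecaster expected the oxygen lone pair of the methoxy group to overlap well with the ring, because oxygen and carbon orbitals would be similar in size. The forecaster expected the larger, more diffuse orbitals of sulfur to overlap poorly, and it reasoned that the net push of the methylthio group would be weaker. The forecaster thought that the polarizability of sulfur would partly compensate. The forecaster expected the methoxy member to have the lower barrier, and it expected the two barriers to lie close together.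

Barriers are counted from the separated molecules; unless something else is named they are given in electronic energy, in the gas phase, at ωB97M-V/def2-TZVP//B3LYP-D3(BJ)/def2-SVP. The blind forecast that the methoxy member would have the lower barrier holds: the barrier in electronic energy above the separated molecules at ωB97M-V/def2-TZVP//B3LYP-D3(BJ)/def2-SVP in the gas phase for the methoxy member, 15.6 kcal/mol, is lower than that for the methylthio member, 17.0 kcal/mol. Concerning the size of the gap, the blind forecast of 1.3 kcal/mol for the gap by which the methoxy member would lie below the other, both barriers taken in electronic energy above the separated molecules at ωB97M-V/def2-TZVP//B3LYP-D3(BJ)/def2-SVP in the gas phase, came out 0.1 kcal/mol too small, which counts as a hit. In the calculation, the barrier in electronic energy above the separated molecules at ωB97M-V/def2-TZVP//B3LYP-D3(BJ)/def2-SVP in the gas phase of the methylthio member lies 1.4 kcal/mol above that of the methoxy member.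

The transition states come next. Bond orders are Wiberg bond orders in the IAO basis and charges are IAO charges, at B3LYP-D3(BJ)/def2-SVP. The transition state is central in both members. The group stands on C1, and C1-C8 is the forming bond that ends at that atom. Its partner is C7-C6. C1-C8 at the transition state of the methoxy member, 1.96 Å, is shorter than C7-C6, 2.31 Å, and C1-C8 is further along than C7-C6 at the transition state of the methoxy member. Turning to the methylthio member, C7-C6 at the transition state of the methylthio member, 2.32 Å, is longer than C1-C8, 1.94 Å, and at the transition state of the methylthio member, C7-C6 is less advanced than C1-C8. The two members are about the same in the C1-C8 distance, the C7-C6 distance, the charge on C7 and the charge on C6, all at the transition state.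

The two ends of C1-C8 remain to be examined. On the atom that bears the group, the charge on C1 at the transition state of the methoxy member, 0.39 e, is more positive than that at the transition state of the methylthio member, 0.09 e. At the other end of the forming bond, the charge on C8 at the transition state of the methylthio member, -0.25 e, is more positive than that at the transition state of the methoxy member, -0.28 e.

The step ends at `C=CC(=O)[C@@H:6]1[CH2:8][C@@:1]2(SC)[CH:9]=[CH:5][C@@H:7]1O2` and `C=CC(=O)[C@@H:6]1[CH2:8][C@@:1]2(OC)[CH:9]=[CH:5][C@@H:7]1O2`, and C1 keeps its group in each. For these two products, the reaction energy in electronic energy between the separate, relaxed molecules of the two sides at ωB97M-V/def2-TZVP//B3LYP-D3(BJ)/def2-SVP in the gas phase for the methoxy member, -18.0 kcal/mol, is lower than that for the methylthio member, -15.6 kcal/mol. Finally, the barrier in electronic energy above the separated molecules at B3LYP-D3(BJ)/def2-SVP in the gas phase for the methylthio member, 12.8 kcal/mol, is higher than that for the methoxy member, 11.5 kcal/mol.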